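`O=C(C(F)(F)F)[CH2:9][CH2:6][O:4][CH:3]=[O:1]`

Six atoms make up the ring in which the bonds change: H9, O1, C3, O4, C6 and C9. The reaction as drawn is `O=C(C(F)(F)F)[CH2:9][CH2:6][O:4][CH:3]=[O:1]>>[OH:1][CH:3]=[O:4].O=C(C(F)(F)F)[CH:9]=[CH2:6]`. The step drawn here, read from left to right, is an ester pyrolysis (syn elimination of an acid from a carboxylic or carbonic ester). In the reactant, C9 carries H9 and the carbonyl group that bears the trifluoromethyl group. C6 is joined to C9 and, through O4, to the formyl carbon C3, whose double bond runs to O1. Going round the ring, H9-O1 forms, while H9-C9 and C6-O4 break. C9-C6 rises to a double bond, O4-C3 rises to a double bond, and C3-O1 drops to a single bond. The hydrogen ends on O1, so the formate unit leaves as an acid, and the carbon chain keeps its carbonyl group beside the new double bond. The shape of the transition state is s-cis: the non-reacting carbonyl group on C9 has its oxygen on the same side of its bond to C9 as the forming double bond C9-C6.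

How high is the saddle point above the reactant? How far does that number move with the kind of energy, the level of theory and the medium? What follows is electronic energy at ωB97M-V/def2-TZVP on geometries from B3LYP-D3(BJ)/def2-SVP in the gas phase wherever nothing else is named, with each barrier counted from the reactant at its lowest located minimum. On that footing the step faces a 40.0 kcal/mol barrier in electronic energy above the reactant at its lowest located minimum at ωB97M-V/def2-TZVP//B3LYP-D3(BJ)/def2-SVP in the gas phase.

The kinds of energy come next, in sequence. Zero-point energy brings the step to a 36.9 kcal/mol barrier in electronic energy with zero-point energy above the reactant at its lowest located minimum at ωB97M-V/def2-TZVP//B3LYP-D3(BJ)/def2-SVP in the gas phase. The thermal terms of enthalpy give a 36.6 kcal/mol barrier in enthalpy above the reactant at its lowest located minimum at ωB97M-V/def2-TZVP//B3LYP-D3(BJ)/def2-SVP in the gas phase. The entropy term then leads to a 37.2 kcal/mol barrier in free energy (harmonic, 1 atm) above the reactant at its lowest located minimum at ωB97M-V/def2-TZVP//B3LYP-D3(BJ)/def2-SVP in the gas phase.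

The treatment of low modes after Grimme gives each vibration an entropy between that of a harmonic oscillator and that of a free rotor, closer to the rotor the softer the vibration, while zero-point energy and enthalpy stay harmonic. This treatment yields a 37.2 kcal/mol barrier in free energy (low modes after Grimme, 1 atm) above the reactant at its lowest located minimum at ωB97M-V/def2-TZVP//B3LYP-D3(BJ)/def2-SVP in the gas phase. The other standard state remains, and there the harmonic treatment yields a 37.2 kcal/mol barrier in free energy (harmonic, 1 M) above the reactant at its lowest located minimum at ωB97M-V/def2-TZVP//B3LYP-D3(BJ)/def2-SVP in the gas phase. With the low modes treated after Grimme, that standard state gives a 37.2 kcal/mol barrier in free energy (low modes after Grimme, 1 M) above the reactant at its lowest located minimum at ωB97M-V/def2-TZVP//B3LYP-D3(BJ)/def2-SVP in the gas phase.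

The geometries can stay as they are while the level of theory changes. In that comparison, the barrier in electronic energy above the reactant at its lowest located minimum in the gas phase, always with the saddle point and the minima on both sides as optimised at B3LYP-D3(BJ)/def2-SVP, comes to 36.3 kcal/mol at B3LYP-D3(BJ)/def2-SVP, 40.7 kcal/mol at B3LYP/6-31G(d), 36.8 kcal/mol at PBE0-D3(BJ)/def2-TZVP, 40.0 kcal/mol at ωB97X-D/def2-SVP and 40.0 kcal/mol at ωB97M-V/def2-TZVP. Taken one level at a time against the level of the geometries, going from B3LYP-D3(BJ)/def2-SVP to B3LYP/6-31G(d)//B3LYP-D3(BJ)/def2-SVP, in electronic energy in the gas phase, raises the barrier, counted from the reactant at its lowest located minimum, by 4.4 kcal/mol. Next, going from B3LYP-D3(BJ)/def2-SVP to PBE0-D3(BJ)/def2-TZVP//B3LYP-D3(BJ)/def2-SVP, in electronic energy in the gas phase, moves the barrier, counted from the reactant at its lowest located minimum, by 0.5 kcal/mol, which counts as about the same. Then, going from B3LYP-D3(BJ)/def2-SVP to ωB97X-D/def2-SVP//B3LYP-D3(BJ)/def2-SVP, in electronic energy in the gas phase, raises the barrier, counted from the reactant at its lowest located minimum, by 3.7 kcal/mol.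

In the calculation, going from the gas phase to a conductor-like polarizable continuum model of acetonitrile at B3LYP-D3(BJ)/def2-SVP, in electronic energy, lowers the barrier, counted from the reactant at its lowest located minimum, by 1.9 kcal/mol. Also, going from the gas phase to the SMD (solvation model based on density) continuum model of acetonitrile at B3LYP-D3(BJ)/def2-SVP, in electronic energy, lowers the barrier, counted from the reactant at its lowest located minimum, by 1.2 kcal/mol. Finally, going from the gas phase to the SMD (solvation model based on density) continuum model of toluene at B3LYP-D3(BJ)/def2-SVP, in electronic energy, moves the barrier, counted from the reactant at its lowest located minimum, by 0.5 kcal/mol, which counts as about the same.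

Where does the step lead? The step has a 12.3 kcal/mol reaction energy in electronic energy between the minima at the two ends of the path at B3LYP-D3(BJ)/def2-SVP in the gas phase. The step has a 12.7 kcal/mol reaction energy in electronic energy between the minima at the two ends of the path at ωB97M-V/def2-TZVP//B3LYP-D3(BJ)/def2-SVP in the gas phase.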